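Look at the drawn reactant, `C/[C:4](C[CH2:8][C:7](=O)O)=[N:5]\N`, and ask what sits on the four atoms that matter. C4 carries a methyl group and a methylene group, and it is doubly bonded to N5. N5 bears an amino group. C8 is a plain methylene carbon, bonded on one side to the methylene group on C4 and on the other to C7. C7 is the carbon of the carboxylic acid group, with two oxygen atoms on it.

Now set the product, `C[C:4]1([N:5](N)[C:7](=O)O)C[CH2:8]1`, beside it. What has to change? C8-C4 forms, and this closes a three-membered ring of C4, C8 and the methylene carbon between them. C7-N5 forms, so the acid group sits on nitrogen in the product. C8-C7 breaks. C4-N5 drops to a single bond. The four reacting atoms make a ring of four at the saddle point.

What would you guess from the structures alone? A forecaster who saw no numbers reasoned that the methylene carbon has no lone pair and no pi system to support a partly bonded state. It reasoned that the carbon bearing two oxygen atoms would resist taking on a further partner. A tight four-centre arrangement with no electronic help should therefore cost a great deal of energy, the forecaster concluded. On the geometry, the forecaster thought the breaking carbon-carbon bond would stretch readily once the nitrogen approached the carboxyl carbon. The new bond to the imine carbon was expected to be held back by the closing of a small ring, so the forecaster expected the breaking bond to be the further along of the two.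

How long are these bonds at the saddle point? The calculation gives 2.06 Å for C8-C4 and 1.49 Å for C7-N5 and 2.22 Å for C8-C7 at the transition state. On the forming ring bond: the forecast of 2.15 Å for C8-C4 came out 0.09 Å too long, which counts as a hit. On the breaking bond: the forecast of 2.05 Å for C8-C7 came out 0.17 Å too short.

How far has each bond come? A word on the measures before you read them: the charges are IAO charges and the bond orders are of Wiberg's kind, in the IAO basis, at B3LYP-D3(BJ)/def2-SVP on the data set's geometries. On the two new bonds: at the transition state, C7-N5 is further along than C8-C4, because the bond order of C7-N5 at the transition state, 0.85, is larger than that of C8-C4, 0.35. In shares of the whole change, C7-N5 has made 72% of its change in bond order at the transition state, and C8-C4 has made 36% of its change in bond order. On the third bond: C8-C7 has made 67% of its change in bond order. On the pair of bonds at C8: the blind forecast that C8-C7 would be further along than C8-C4 at the transition state has the numbers leaning in its favour: they put C8-C7 ahead, though not by enough on every measure for a firm call. For the carbon-nitrogen bond of the ring, the calculation gives a C4-N5 bond order of 1.25 at the transition state. Which side does the saddle point look like? As a whole, the three forming and breaking bonds have made 58% of their change in bond order on average, and the saddle point is central.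

Where does the charge sit in the four-membered ring? The calculation gives a charge of -0.46 e on C8 at the transition state and a charge of 0.54 e on C7.

Only now do you need energies, and you need the convention with them: barriers are counted from the reactant as the data set optimised it on its own; unless something else is named they are given in electronic energy, in the gas phase, at B3LYP-D3/TZVP. The saddle point and the energies, at B3LYP-D3/TZVP, come from the RGD1 data set, which assigned the saddle point to this reaction with a trained classifier and reports no path followed from it at a DFT level; ours, on the data set's geometries, are the bond orders and charges, at B3LYP-D3(BJ)/def2-SVP. How high is the climb? The calculation gives an 85.8 kcal/mol barrier in electronic energy at B3LYP-D3/TZVP in the gas phase (above the reactant as the data set optimised it on its own). On that height: the blind forecast of 68.0 kcal/mol for the barrier in electronic energy at B3LYP-D3/TZVP in the gas phase (above the reactant as the data set optimised it on its own) came out 17.8 kcal/mol too low. How do the two sides compare? The calculation gives a 15.5 kcal/mol reaction energy in electronic energy at B3LYP-D3/TZVP in the gas phase (between the molecules of the two sides, each as the data set optimised it on its own). For the way back, the calculation gives a 70.3 kcal/mol reverse barrier in electronic energy at B3LYP-D3/TZVP in the gas phase (above the product as the data set optimised it on its own).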